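`O=[C:6]=[CH:9]F.CC(C)(C)OC[CH:2]=[O:8]>>CC(C)(C)OC[C@H:2]1[C@@H:9](F)[C:6](=O)[O:8]1`

`O=[C:6]=[CH:9]Cl.CC(C)(C)OC[CH:2]=[O:8]>>CC(C)(C)OC[C@H:2]1[C@@H:9](Cl)[C:6](=O)[O:8]1`

One class holds both reactions shown: taken from left to right as drawn, either one is a [2+2] cycloaddition of a ketene with a carbonyl compound to a beta-lactone.

Both reactions start from the same aldehyde, in which the carbonyl carbon C2 is double-bonded to O8 and carries a methylene group linked through an ether oxygen to a tert-butyl group. On the left-hand side of the fluoro member, this aldehyde stands beside a ketene whose central carbon C6 is double-bonded to C9, and C9 bears a hydrogen and a fluorine atom. On the left-hand side of the chloro member, the ketene has a chlorine atom in that place on C9. The right-hand side of each member is a single molecule, a beta-lactone. Its ring has four members: three carbons and one oxygen. The right-hand side has two bonds that the left-hand side lacks, C9-C2 and C6-O8. C9-C6 drops to a single bond, and C2-O8 drops to a single bond. The one group changed from the fluoro member to the chloro member is the halogen atom on C9. On both sides it sits directly on C9, an atom whose bonds change: C9 is an end of the new bond C9-C2 and of C9-C6. On the right-hand side, C9 is a ring carbon bonded to C2 and C6.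

The reaction energies compared come from the single level B3LYP-D3(BJ)/def2-SVP, for the gas phase; for both members the reaction energy is taken between the separate, relaxed molecules of the two sides, right-hand side less left-hand side; which member has the lower, that is the more negative, reaction energy is said only for differences above 1.0 kcal/mol; reactants and products keep the structures optimised at B3LYP-D3(BJ)/def2-SVP, where their harmonic frequencies are computed as well; the conditions behind a free energy are an ideal gas at 1 atm for each molecule, and 298.15 K; where two molecules become one, the free motion of two is traded for vibration in one, and the entropy so lost puts the reaction energy in free energy above the electronic one. The reaction energies in electronic energy are -46.6 kcal/mol (the fluoro member) and -39.8 kcal/mol (the chloro member): the fluoro member is lower in reaction energy by 6.8 kcal/mol. The fluoro member's reaction energy in free energy amounts to -28.5 kcal/mol, the chloro member's to -21.7 kcal/mol; the fluoro member's reaction energy is the lower of the two, by 6.8 kcal/mol. The difference, the chloro member's reaction energy less the fluoro member's, is itself a reaction energy: that of a formal exchange, the chloro member's reaction run forwards and the fluoro member's run backwards. The shifts from electronic energy to free energy are +18.1 kcal/mol (the fluoro member) and +18.1 kcal/mol (the chloro member); the difference is +6.8 kcal/mol both times: unchanged to the tenth. In this class, where 461 pairs of 357 reactions are counted, by size, reaction energies shift by 18.1 kcal/mol in the median and differences change by 0.3 kcal/mol; eight in ten differences change by no more than 0.7 kcal/mol; of 393 pairs with a lower member in electronic energy, that member is still the lower in free energy in 378, the other one in none, and the call is too close in 15; that count includes this pair. Looking ahead to the next pair of this class, take the difference as it stands in electronic energy and use that value in free energy: eight pairs out of ten stay within 0.7 kcal/mol; the lower member stays the lower in 378 of 393 pairs that can be ranked; the 0.3 kcal/mol of a difference compares with 18.1 kcal/mol for a reaction energy on its own: at least double; the 0.7 kcal/mol reflects how the differences scatter, not how accurate the harmonic treatment is. The rule holds exactly here: the difference is the same to the tenth at both settings; the ranking is the same both times: the fluoro member lies lower in electronic energy and in free energy.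

How often such an estimate holds was counted on some computed cases of the class; for further cases it may hold less often.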